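Let us start with the bonds that have to be made and broken in `CO[c:3]1[cH:1][cH:2]o[cH:8]1.C1CC([CH:6]=[O:5])C1>>CO[C:3]1=[CH:1][C@@H:2]2O[C@H:8]1[O:5][C@H:6]2C1CCC1`. C2-C6 forms and C8-O5 forms; these are the two new bonds, and the drawing shows no bond breaking outright. C6-O5 drops to a single bond, C2-C1 and C3-C8 drop to single bonds, and C1-C3 gains double-bond character.

The step drawn here, read from left to right, is a hetero-Diels-Alder reaction of a diene with a heterodienophile.

Look at the board. C2 and C8 are the two ring carbons bonded to the ring oxygen, C3 carries the methoxy group, and C6 is the aldehyde carbon, with the cyclobutyl group on it. With C2-C6 and C8-O5 closed, C2, C1, C3, C8, O5 and C6 make a six-membered ring, and the old ring oxygen bridges C2 and C8. At the saddle point the reacting atoms form a ring of six atoms, and the shape is exo, with cyclobutyl as the reference group.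

Now, what do we mean when we say the barrier of this step? How high is it, from which zero do we count it, and how far does the number move when the method changes on fixed geometries?

For our reference, the level is ωB97M-V/def2-TZVP//B3LYP-D3(BJ)/def2-SVP in the gas phase, the energies are given in electronic energy and a barrier is counted from the separated molecules, unless something else is named. The step then has a 24.7 kcal/mol barrier at ωB97M-V/def2-TZVP//B3LYP-D3(BJ)/def2-SVP in the gas phase, in electronic energy, above the separated molecules.

The two partners also form a complex, and that minimum at the reactant end of the path is a second zero. For the same saddle point the calculation gives a 30.7 kcal/mol barrier at ωB97M-V/def2-TZVP//B3LYP-D3(BJ)/def2-SVP in the gas phase, in electronic energy, above the complex of the two partners.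

How far apart do the two zeros lie? Counted from the complex of the two partners the barrier in electronic energy at B3LYP-D3(BJ)/def2-SVP in the gas phase is 8.2 kcal/mol higher than counted from the separated molecules. One caution: in a basis of this size each partner borrows the other's basis functions once the two are close, which lowers the complex and the transition state by a few kcal/mol against the separated molecules (basis-set superposition).

Let us hold the structures still now and change only the method. With the saddle point and the minima on both sides kept as optimised at B3LYP-D3(BJ)/def2-SVP, the barrier in electronic energy above the separated molecules in the gas phase comes to 22.9 kcal/mol at B3LYP-D3(BJ)/def2-SVP, 24.8 kcal/mol at M06-2X/6-311+G(d,p), 26.0 kcal/mol at M06-2X/def2-TZVP, 24.1 kcal/mol at ωB97X-D/def2-SVP and 24.7 kcal/mol at ωB97M-V/def2-TZVP.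

We can read each shift against the method that made the geometries. From B3LYP-D3(BJ)/def2-SVP to M06-2X/6-311+G(d,p)//B3LYP-D3(BJ)/def2-SVP the barrier, counted from the separated molecules, rises by 1.9 kcal/mol; both barriers are in electronic energy in the gas phase. Next, from B3LYP-D3(BJ)/def2-SVP to M06-2X/def2-TZVP//B3LYP-D3(BJ)/def2-SVP the barrier, counted from the separated molecules, rises by 3.1 kcal/mol; both barriers are in electronic energy in the gas phase. Last, from B3LYP-D3(BJ)/def2-SVP to ωB97X-D/def2-SVP//B3LYP-D3(BJ)/def2-SVP the barrier, counted from the separated molecules, rises by 1.2 kcal/mol; both barriers are in electronic energy in the gas phase.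

Where does the step lead? On the board it ends at the bridged bicycle `COC1=C[C@@H]2O[C@H]1O[C@H]2C1CCC1`. We find a 5.4 kcal/mol reaction energy at ωB97M-V/def2-TZVP//B3LYP-D3(BJ)/def2-SVP in the gas phase, in electronic energy, between the minima at the two ends of the path. We also find an 11.7 kcal/mol reaction energy at B3LYP-D3(BJ)/def2-SVP in the gas phase, in electronic energy, between the minima at the two ends of the path.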